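The ring in which the bonds change holds five atoms, and the reaction as drawn names them: `N#C[C:5]#[N+:4][O-:8].c1ccc(/[CH:9]=[N:1]/C2CC2)cc1>>N#C[C:5]1=[N:4][O:8][C@@H:9](c2ccccc2)[N:1]1C1CC1`. As drawn, from left to right, this step is a 1,3-dipolar cycloaddition of a nitrile oxide to an imine. C5, N4 and O8 belong to the chain of `N#C[C:5]#[N+:4][O-:8]`, whose C5 also carries the cyano group; N4 bears a formal positive charge and O8 a formal negative one. C9 and N1 are the two ends of the double bond in `[CH:9](=[N:1]\C1CC1)/c1ccccc1`, with the phenyl ring on C9 and the cyclopropyl ring on N1. Two bonds form, C5-N1 and O8-C9, and they close the ring. N1-C9 drops to a single bond. C5-N4 is drawn triple on the left and double on the right, and the formal charges are gone from the product, where C9 is a stereocentre.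

This step passes one saddle point. What number is meant by its barrier, from which starting point is it counted, and how far does that number move with the method and the surrounding medium? Energies are given in electronic energy at ωB97M-V/def2-TZVP//B3LYP-D3(BJ)/def2-SVP in the gas phase and a barrier is counted from the separated molecules, unless something else is named. On that convention the calculation arrives at a 9.5 kcal/mol barrier above the separated molecules, in electronic energy at ωB97M-V/def2-TZVP//B3LYP-D3(BJ)/def2-SVP in the gas phase.

The two partners also form a complex, a minimum at the reactant end of the path, and this offers a second zero. That zero comes with a 15.7 kcal/mol barrier above the complex of the two partners, in electronic energy at ωB97M-V/def2-TZVP//B3LYP-D3(BJ)/def2-SVP in the gas phase. How far apart do the two zeros lie for the method that produced the geometries? Counted from the complex of the two partners the barrier in electronic energy at B3LYP-D3(BJ)/def2-SVP in the gas phase is 7.3 kcal/mol higher than counted from the separated molecules. Keep basis-set superposition in mind: with a double-zeta basis, partners that sit close use each other's basis functions, so the complex and the saddle point both come out a few kcal/mol too low relative to the separated molecules.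

What happens to the height of the saddle point when the structures stay and the method changes? Keeping the structures of the saddle point and of the minima on both sides as B3LYP-D3(BJ)/def2-SVP gave them, the barrier in electronic energy above the separated molecules in the gas phase is 7.1 kcal/mol at B3LYP-D3(BJ)/def2-SVP, 14.0 kcal/mol at B3LYP/6-31G(d), 7.6 kcal/mol at PBE0-D3(BJ)/def2-SVP and 9.5 kcal/mol at ωB97M-V/def2-TZVP. Taken against the geometry's own level, in electronic energy in the gas phase, the change from B3LYP-D3(BJ)/def2-SVP to B3LYP/6-31G(d)//B3LYP-D3(BJ)/def2-SVP raises the barrier, counted from the separated molecules, by 6.9 kcal/mol. In a second comparison, in electronic energy in the gas phase, the change from B3LYP-D3(BJ)/def2-SVP to PBE0-D3(BJ)/def2-SVP//B3LYP-D3(BJ)/def2-SVP moves the barrier, counted from the separated molecules, by 0.5 kcal/mol: the two values count as about the same.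

What remains is the surrounding medium, treated with two continuum models for each of two solvents. At B3LYP-D3(BJ)/def2-SVP, in electronic energy, a conductor-like polarizable continuum model of acetonitrile in place of the gas phase moves the barrier, counted from the separated molecules, by 0.8 kcal/mol: the two values count as about the same. With the other model of that solvent, at B3LYP-D3(BJ)/def2-SVP, in electronic energy, the SMD (solvation model based on density) continuum model of acetonitrile in place of the gas phase raises the barrier, counted from the separated molecules, by 1.1 kcal/mol. Turning to the second solvent, at B3LYP-D3(BJ)/def2-SVP, in electronic energy, a conductor-like polarizable continuum model of toluene in place of the gas phase moves the barrier, counted from the separated molecules, by 0.4 kcal/mol: the two values count as about the same. With its other model, at B3LYP-D3(BJ)/def2-SVP, in electronic energy, the SMD (solvation model based on density) continuum model of toluene in place of the gas phase raises the barrier, counted from the separated molecules, by 1.4 kcal/mol.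

Where does the step lead? The path ends in the closed ring of `N#CC1=NO[C@@H](c2ccccc2)N1C1CC1`. The step has a -38.1 kcal/mol reaction energy between the minima at the two ends of the path, in electronic energy at ωB97M-V/def2-TZVP//B3LYP-D3(BJ)/def2-SVP in the gas phase. It also shows a -25.8 kcal/mol reaction energy between the minima at the two ends of the path, in electronic energy at B3LYP-D3(BJ)/def2-SVP in the gas phase.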